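`CC(=O)/[CH:6]=[CH:8]/[CH2:7][SiH:1](C)C>>CC(=O)[C@@H:6]([CH:8]=[CH2:7])[SiH:1](C)C`

`CC(C)(C)/[CH:6]=[CH:8]/[CH2:7][SiH:1](C)C>>CC(C)(C)[C@H:6]([SiH:1](C)C)[CH:8]=[CH2:7]`

The two reactions shown share their class: either one, taken from left to right as drawn, is a 1,3-silyl shift of an allylsilane.

The single change between the two structures is the group on C6: an acetyl group in the acetyl member, a tert-butyl group in the tert-butyl member. The acetyl group is attached through its carbonyl carbon, the tert-butyl group through its quaternary carbon. On the left-hand side of each reaction stands an allylsilane: a dimethylsilyl group, with its hydrogen on Si1, is attached to the methylene carbon C7, C7 is joined to C8, and C8 is double-bonded to C6, which carries one hydrogen and the varied group. On the right-hand side stands an isomer whose C6 bears four different substituents: hydrogen, the dimethylsilyl group, the varied group and a vinyl group made up of C8 and C7, with C7 as a methylene end. In both reactions the right-hand side has the new bond Si1-C6, and the bond Si1-C7 is lost. C7-C8 rises to a double bond, and C8-C6 drops to a single bond. On each side the varied group is bonded directly to C6, one of the atoms whose bonds change.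

A difference of 1.0 kcal/mol or less is too close to call; above that, the lower reaction energy is the more negative or less positive one; the same structures, those optimised at B3LYP-D3(BJ)/def2-SVP, are used at both levels; right-hand side less left-hand side, taken between the reactant and the product, each at its lowest located minimum: that is either member's reaction energy; the reaction energies compared are electronic ones, for the gas phase. At M06-2X/def2-TZVP, 1.4 kcal/mol is computed as the reaction energy of the acetyl member, 4.1 kcal/mol as that of the tert-butyl member: a difference of 2.7 kcal/mol, and the acetyl member lies lower. At ωB97M-V/def2-TZVP the acetyl member shows a reaction energy of 1.5 kcal/mol, the tert-butyl member one of 4.0 kcal/mol, so that the acetyl member lies 2.5 kcal/mol lower. The difference, the tert-butyl member's reaction energy less the acetyl member's, is what a formal exchange would cost or give: the tert-butyl member's reaction forwards together with the acetyl member's backwards. Between M06-2X/def2-TZVP and ωB97M-V/def2-TZVP the shifts in reaction energy are +0.1 kcal/mol for the acetyl member, -0.1 kcal/mol for the tert-butyl member: the difference goes from +2.7 kcal/mol to +2.5 kcal/mol, a change of 0.2 kcal/mol. In this class, where 245 pairs of 186 reactions are counted, a pair's difference changes by a median of 0.2 kcal/mol, against 0.5 kcal/mol for a reaction energy alone, both as sizes; in eight pairs out of ten the change is 0.6 kcal/mol or less; 123 pairs can be ranked at M06-2X/def2-TZVP, and at ωB97M-V/def2-TZVP the ranking is unchanged in 99, reversed in none and lost, as too close, in 24; that count includes this pair. For one more pair from the class, the difference at ωB97M-V/def2-TZVP can be put equal to the one at M06-2X/def2-TZVP, a rule that is off by 0.6 kcal/mol or less eight times out of ten; the ranking is kept in 99 of 123 ranked pairs; one reaction energy alone shifts by 0.5 kcal/mol in the median, at least double the 0.2 kcal/mol of a difference; the accuracy of either level is not what these counts test. In this pair the difference changes by 0.2 kcal/mol, within the rule's 0.6 kcal/mol; the acetyl member stays the lower member, at M06-2X/def2-TZVP and at ωB97M-V/def2-TZVP.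

How often such an estimate holds was counted on some computed cases of the class; for further cases it may hold less often.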